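`c1ccc([C:8]([CH:5]=[C:10]=[O:2])=[O:9])cc1.CC(=O)OC[CH:7]=[O:3]>>CC(=O)OC[C@@H:7]1[O:9][C:8](c2ccccc2)=[CH:5][C:10](=[O:2])[O:3]1`

`c1ccc([C:8]([CH:5]=[C:10]=[O:2])=[O:9])cc1.CCC[CH:7]=[O:3]>>CCC[C@H:7]1[O:9][C:8](c2ccccc2)=[CH:5][C:10](=[O:2])[O:3]1`

One class holds both reactions shown: taken from left to right as drawn, either one is a [4+2] cycloaddition of an alpha-oxoketene with a carbonyl compound to a 1,3-dioxin-4-one.

The single change between the two structures is the group on C7: an acetoxymethyl group in the acetoxymethyl member, a propyl group in the propyl member. The left-hand side of each reaction holds two molecules. One is the alpha-oxoketene, in which C8 carries a phenyl ring and a double bond to O9 and is joined through C5 to C10, the ketene carbon, which has double bonds to C5 and to O2. The other is an aldehyde, with a double bond between C7 and O3. The right-hand side holds one molecule with a six-membered ring. Its ring atoms, in order, are C7, O9, C8, C5, C10 and O3. Two bonds are new, O9-C7 and C10-O3, the same two in both reactions. Gone are the double bonds O9-C8, C5-C10 and C7-O3, each of which drops to a single bond, while C8-C5 rises to a double bond. The changed group sits on C7 on each side, and so on an atom whose bonds change: on the left-hand side C7 is the aldehyde carbon, on the right-hand side the ring carbon between O3 and O9. In both members the group is bonded to C7 through a methylene carbon. In the acetoxymethyl member the ester oxygen stands on that methylene carbon, two bonds from C7; in the propyl member an ethyl chain stands there.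

The structures of reactants and products were optimised once, at B3LYP-D3(BJ)/def2-SVP, and both levels use them; the reaction energies compared are electronic ones, for the gas phase; lower means further towards the negative; at 1.0 kcal/mol or less apart, two reaction energies are too close to call; a reaction energy is, for both members, the difference between the separate, relaxed molecules of the two sides, left-hand side subtracted from right-hand side. At B3LYP-D3(BJ)/def2-SVP the acetoxymethyl member shows a reaction energy of -33.1 kcal/mol, the propyl member one of -34.1 kcal/mol: too close to call, the difference being 1.0 kcal/mol. For the reaction energy at ωB97M-V/def2-TZVP the calculation returns -30.3 kcal/mol for the acetoxymethyl member and -32.9 kcal/mol for the propyl member, so that the propyl member lies 2.6 kcal/mol lower. The difference, the propyl member's reaction energy less the acetoxymethyl member's, is what a formal exchange would cost or give: the propyl member's reaction forwards together with the acetoxymethyl member's backwards. From B3LYP-D3(BJ)/def2-SVP to ωB97M-V/def2-TZVP, +2.8 kcal/mol is the shift of the acetoxymethyl member's reaction energy and +1.2 kcal/mol that of the propyl member's; the difference reads -1.0 kcal/mol at B3LYP-D3(BJ)/def2-SVP and -2.6 kcal/mol at ωB97M-V/def2-TZVP and so changes by 1.6 kcal/mol. The count for this class covers 824 pairs built from 468 reactions: this change of level shifts a reaction energy by 1.3 kcal/mol and the difference within a pair by 0.6 kcal/mol, median sizes; in eight pairs out of ten the difference changes by at most 1.4 kcal/mol; of 551 pairs with a lower member at B3LYP-D3(BJ)/def2-SVP, that member is still the lower at ωB97M-V/def2-TZVP in 472, the other one in 1, and the call is too close in 78; this pair is one of the pairs counted for the class. If a further pair from the class is to be judged, estimate the difference at ωB97M-V/def2-TZVP by the one at B3LYP-D3(BJ)/def2-SVP; eight times out of ten the two lie within 1.4 kcal/mol; in 472 of the 551 ranked pairs the lower member stays the same; one reaction energy alone shifts by 1.3 kcal/mol in the median, at least double the 0.6 kcal/mol of a difference; what is measured is the change of level, not the error of either level. The rule, applied to this pair, misses by 1.6 kcal/mol, outside the 1.4 kcal/mol allowed; and a ranking is possible at ωB97M-V/def2-TZVP (the propyl member lower) but not at B3LYP-D3(BJ)/def2-SVP.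

How often such an estimate holds was counted on some computed cases of the class; for further cases it may hold less often.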